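What bonds change in the step `N=[C:4]=[CH2:3].C=[CH:9][C:2](C)(N)[OH:1]>>[H]/N=[C:4](/[CH3:3])[CH:9]=C.C[C:2](N)=[O:1]`, and how far, and which way, is its barrier corrected?

The bonds change in a ring of six reacting atoms at the saddle point, running C3, H1, O1, C2, C9, C4 and back to C3. The steps classed with this one are steps that start from two molecules, taken from a public data set and computed anew; they share one pattern of bonds with it: a carbon-carbon bond forms, a carbon-hydrogen bond forms, a carbon-carbon bond breaks, a hydrogen-oxygen bond breaks, a carbon-oxygen single bond becomes a double bond and a carbon-carbon double bond becomes a single bond. The class takes in which changing bonds share an atom and leaves out all else in a structure; in size the members go up to 10 non-hydrogen atoms.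

One partner, `[CH2:3]=[C:4]=N`, is ketenimine: C3 is a terminal methylene carbon, double-bonded to C4, and C4 carries a double bond to a nitrogen that bears one hydrogen. The other partner, `C=[CH:9][C:2](C)(N)[OH:1]`, has a saturated carbon C2 bearing a methyl group, an amino group, the hydroxyl oxygen O1 and a vinyl group, which is attached through C9; O1 holds H1. In this partner, O1-H1 breaks, C2-C9 breaks, and C2-O1 rises to a double bond. In ketenimine, C3-H1 forms at the methylene end, C4-C9 forms, and C3-C4 drops to a single bond. The new molecules are `[H]/N=[C:4](/[CH3:3])[CH:9]=C`, an imine whose C4 now bears a methyl group, made from C3 and the former H1, and the vinyl group, and `C[C:2](N)=[O:1]`, acetamide, whose C2 now bears a carbonyl oxygen beside its methyl and amino groups.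

Both barriers count from the separated molecules, at B3LYP-D3(BJ)/def2-SVP, with geometries and harmonic frequencies of that level, as ideal gases at 298.15 K and 1 atm each; in this class two molecules meet at the saddle point. Zero-point energy, thermal enthalpy and entropy all change on the way up; the first two changes, and minus the temperature times the third, make the electronic barrier a free energy of activation. For this step the calculation gives 51.1 kcal/mol in electronic energy and 61.8 kcal/mol in free energy: its correction is +10.7 kcal/mol. Taken alone the entropy term amounts to +13.0 kcal/mol; joining two freely moving molecules into one unit at the saddle point trades translation and rotation for vibration. +9.3 kcal/mol is the median correction over 67 of the class's steps, and +7.6 kcal/mol to +10.8 kcal/mol holds four in five of them; the step told here lies inside that range. Adding 9.3 kcal/mol to the electronic barrier of each of these steps gave the one in free energy to within 1.7 kcal/mol in at least four cases in five: the margin to keep. The rule's answer for this step is 60.4 kcal/mol, the calculated barrier 61.8 kcal/mol; they part by 1.4 kcal/mol: inside the margin. With the geometries unchanged, a better level, ωB97M-V/def2-TZVP, gives this step an electronic barrier of 64.6 kcal/mol.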